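Two bonds have to be made in `C[C:7](=[CH2:6])[C:3](F)=[CH2:4].Fc1ccc(C[CH:1]=[O:9])cc1>>C[C:7]1=[C:3](F)[CH2:4][C@@H:1](Cc2ccc(F)cc2)[O:9][CH2:6]1`: C4-C1 and C6-O9. C4 is the methylene end on the carbon that carries fluorine, and C6 is the methylene end on the carbon that carries the methyl group. C1 and O9 are the carbon and oxygen of the aldehyde. C1-O9 drops to a single bond. C4-C3 drops to a single bond, C7-C6 drops to a single bond, and C3-C7 rises to a double bond. As drawn, from left to right, this step is a hetero-Diels-Alder reaction of a diene with a heterodienophile.

The product can be read straight off the drawing. C1, O9, C6, C7, C3 and C4 make up a six-membered ring with one oxygen in it. The fluorine stays on C3, the methyl group stays on C7, and the fluorophenylmethyl arm stays on C1.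

The saddle point and the minima on both sides were optimised at B3LYP-D3(BJ)/def2-SVP. At that saddle point the reacting atoms form a ring of six atoms, and its shape is endo. Every other level here is a single point on those same structures. That leaves two plain questions for a synthetic chemist. How high is the barrier on the way to this ring? And how much does the answer differ from level to level?

Unless something else is named, barriers are counted from the separated molecules and given in electronic energy, in the gas phase, at B3LYP-D3(BJ)/def2-SVP. Begin with a change of basis set alone, keeping the same functional: set against B3LYP-D3(BJ)/def2-SVP, B3LYP-D3(BJ)/def2-TZVP//B3LYP-D3(BJ)/def2-SVP raises the barrier, counted from the separated molecules, by 5.9 kcal/mol; both barriers are in electronic energy in the gas phase. Now a second functional, on two basis sets. On the first of these, set against B3LYP-D3(BJ)/def2-SVP, M06-2X/6-311+G(d,p)//B3LYP-D3(BJ)/def2-SVP raises the barrier, counted from the separated molecules, by 6.4 kcal/mol; both barriers are in electronic energy in the gas phase. On the second, set against B3LYP-D3(BJ)/def2-SVP, M06-2X/def2-TZVP//B3LYP-D3(BJ)/def2-SVP raises the barrier, counted from the separated molecules, by 8.3 kcal/mol; both barriers are in electronic energy in the gas phase. The third functional also comes on two basis sets, and one of them is the basis set of the optimisation. Taking that one to begin with, set against B3LYP-D3(BJ)/def2-SVP, ωB97X-D/def2-SVP//B3LYP-D3(BJ)/def2-SVP raises the barrier, counted from the separated molecules, by 2.7 kcal/mol; both barriers are in electronic energy in the gas phase. On the other, set against B3LYP-D3(BJ)/def2-SVP, ωB97X-D/def2-TZVP//B3LYP-D3(BJ)/def2-SVP raises the barrier, counted from the separated molecules, by 8.1 kcal/mol; both barriers are in electronic energy in the gas phase.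

Now the barriers themselves, starting from the level of the optimisation and taking the others in the same order. One set of structures, the saddle point and the minima on both sides as optimised at B3LYP-D3(BJ)/def2-SVP, gives a barrier in electronic energy above the separated molecules in the gas phase of 15.3 kcal/mol at B3LYP-D3(BJ)/def2-SVP, 21.2 kcal/mol at B3LYP-D3(BJ)/def2-TZVP, 21.7 kcal/mol at M06-2X/6-311+G(d,p), 23.6 kcal/mol at M06-2X/def2-TZVP, 18.0 kcal/mol at ωB97X-D/def2-SVP and 23.4 kcal/mol at ωB97X-D/def2-TZVP.

The last question is what the ring product is worth against the two starting molecules, in the same order of levels. For the first functional the calculation shows a -29.5 kcal/mol reaction energy between the separate, relaxed molecules of the two sides, in electronic energy at B3LYP-D3(BJ)/def2-SVP in the gas phase and a -22.0 kcal/mol reaction energy between the separate, relaxed molecules of the two sides, in electronic energy at B3LYP-D3(BJ)/def2-TZVP//B3LYP-D3(BJ)/def2-SVP in the gas phase. The second functional comes to a -30.0 kcal/mol reaction energy between the separate, relaxed molecules of the two sides, in electronic energy at M06-2X/6-311+G(d,p)//B3LYP-D3(BJ)/def2-SVP in the gas phase and a -29.3 kcal/mol reaction energy between the separate, relaxed molecules of the two sides, in electronic energy at M06-2X/def2-TZVP//B3LYP-D3(BJ)/def2-SVP in the gas phase. The third comes to a -35.1 kcal/mol reaction energy between the separate, relaxed molecules of the two sides, in electronic energy at ωB97X-D/def2-SVP//B3LYP-D3(BJ)/def2-SVP in the gas phase and a -28.1 kcal/mol reaction energy between the separate, relaxed molecules of the two sides, in electronic energy at ωB97X-D/def2-TZVP//B3LYP-D3(BJ)/def2-SVP in the gas phase.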